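Start with the bonds, class. In `C/[N:8]=[N:9]/[C:5](=O)[OH:6]` two new bonds must be made: C5-N8 forms and O6-N9 forms. One bond goes: C5-O6 breaks. The N9-N8 bond is drawn double in the reactant and single in `C[N:8]1[N:9]([OH:6])[C:5]1=O`, so N9-N8 drops to a single bond.

What does that do to the skeleton? The hydroxyl group leaves the carbonyl carbon C5 and ends up on N9, the nitrogen that already carries C5. Meanwhile C5 reaches across to N8, the nitrogen that bears the methyl group. C5, N8 and N9 are then all joined to one another, so the product holds a ring of three atoms. You can read all of that from the drawings alone.

And the saddle point? There the reacting atoms C5, O6, N9 and N8 form a ring of four atoms. The saddle point and the minima on both sides of it were optimised at B3LYP-D3(BJ)/def2-SVP, and the other levels are single points on those geometries.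

Now you have questions that drawings leave open. How high is the barrier for this step? How does the number move when you change the level? What does the dispersion term contribute?

A word on conventions comes before any energy: unless something else is named, an energy here is an electronic energy at B3LYP-D3(BJ)/def2-SVP in the gas phase, and a barrier is counted from the minimum at the reactant end of the path.

Take the barrier across the levels: the barrier in electronic energy above the minimum at the reactant end of the path in the gas phase, always with the saddle point and the minima on both sides as optimised at B3LYP-D3(BJ)/def2-SVP, comes to 88.3 kcal/mol at B3LYP-D3(BJ)/def2-SVP, 88.8 kcal/mol at B3LYP/def2-SVP and 92.8 kcal/mol at M06-2X/def2-TZVP.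

What about the two ends of the path? For the geometry's own level the calculation gives a reaction energy in electronic energy between the minima at the two ends of the path at B3LYP-D3(BJ)/def2-SVP in the gas phase that comes to 60.4 kcal/mol. Leaving the dispersion term out, you get a reaction energy in electronic energy between the minima at the two ends of the path at B3LYP/def2-SVP//B3LYP-D3(BJ)/def2-SVP in the gas phase that comes to 60.9 kcal/mol. The third level gives a reaction energy in electronic energy between the minima at the two ends of the path at M06-2X/def2-TZVP//B3LYP-D3(BJ)/def2-SVP in the gas phase that comes to 60.9 kcal/mol.

Now the shifts, in the same order of levels. For the dispersion term, the calculation says that at B3LYP-D3(BJ)/def2-SVP, in electronic energy, the D3(BJ) dispersion term moves the barrier, counted from the minimum at the reactant end of the path, by 0.5 kcal/mol, which counts as about the same. And for the remaining level, set against B3LYP-D3(BJ)/def2-SVP, M06-2X/def2-TZVP//B3LYP-D3(BJ)/def2-SVP raises the barrier, counted from the minimum at the reactant end of the path, by 4.5 kcal/mol, both in electronic energy in the gas phase.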